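Notes to self on the double oxygen swap in `CC(C)(O)[C@](C)(O)OO`. The forecaster saw the two drawn structures, the list of bonds that change, the level and the medium. It saw no energy, no geometry and no bond order.

What the drawing says: `C[C:7](C)([OH:2])[C@:8](C)(O)[O:5]O>>C[C:7](C)([O:5]O)[C:8](C)(O)[OH:2]`. C7 carries two methyl groups and the hydroxyl oxygen O2. C8 carries a methyl group, a further hydroxyl group and the hydroperoxy oxygen O5. In the step C8-O2 forms and C7-O5 forms, while C8-O5 breaks and C7-O2 breaks. The two oxygen groups trade places across the carbon-carbon bond, and the reacting atoms C7, C8, O2 and O5 make a ring of four atoms at the transition state. The product is `CC(O)(O)C(C)(C)OO`.

The forecaster reasoned that two carbon-oxygen bonds would have to stretch before the new ones could pay anything back. It thought that the four-centre arrangement would add to the cost. The forecaster argued that the methyl and hydroxyl groups on the two carbons should ease some positive character there, and that the peroxide oxygen should let go more easily than the hydroxyl oxygen. On balance it expected a barrier beyond ordinary thermal reach. The forecaster judged the two ends of the reaction to be nearly balanced in energy, so it expected a transition state midway along the path. For the geometry at C7, the forecaster reasoned that the breaking bond to O2 should be the stronger one, so it expected that bond to be shorter than the forming bond to O5.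

Now the calculation, starting with the geometry at C7. The optimised saddle point has C7-O2 measuring 1.82 Å at the transition state, coming from C7-O2 measuring 1.43 Å at the reactant end of the path. The blind forecast of 1.95 Å for C7-O2 at the transition state was 0.13 Å too long, which counts as a hit. The other contact at this carbon is C7-O5 measuring 2.21 Å. On that distance, the forecast of 2.05 Å for C7-O5 was 0.16 Å too short. At C8 the structure shows C8-O2 measuring 1.83 Å and C8-O5 measuring 2.38 Å.

Next question: how far has each bond come? A convention to fix beforehand: the bond orders are of Wiberg's kind, in the IAO basis and the charges are IAO charges, at B3LYP-D3(BJ)/def2-SVP. For the two breaking bonds, the bond order of C8-O5 at the transition state, 0.10, is smaller than that of C7-O2, 0.48. Among the forming ones, the bond order of C8-O2 at the transition state, 0.43, is larger than that of C7-O5, 0.20. Over the whole set, the four forming and breaking bonds have made 51% of their change in bond order on average at the transition state. Regarding the place of the saddle point on the path, the blind forecast that the transition state would be central holds: this is a central transition state.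

Then the sequence: the path runs in one stage, and along the path C7-O2 lags behind C8-O5.

Finally the height. Convention for the energies: what follows is electronic energy at ωB97M-V/def2-TZVP on geometries from B3LYP-D3(BJ)/def2-SVP in the gas phase wherever nothing else is named, with each barrier counted from the minimum at the reactant end of the path. Between the two minima the calculation gives a reaction energy in electronic energy between the minima at the two ends of the path at ωB97M-V/def2-TZVP//B3LYP-D3(BJ)/def2-SVP in the gas phase that comes to -0.2 kcal/mol. The climb to the four-membered saddle point comes out as a 69.5 kcal/mol barrier in electronic energy above the minimum at the reactant end of the path at ωB97M-V/def2-TZVP//B3LYP-D3(BJ)/def2-SVP in the gas phase. The blind forecast of 48.0 kcal/mol for the barrier in electronic energy above the minimum at the reactant end of the path at ωB97M-V/def2-TZVP//B3LYP-D3(BJ)/def2-SVP in the gas phase was 21.5 kcal/mol too low.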